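I start with what sits on the reacting atoms. In `[CH2:6]=[NH+:7][CH-:5]C`, C5 carries a methyl group and a hydrogen and is bonded to N7. N7 carries a hydrogen and the positive formal charge, and C5 carries the negative one. C6 is a methylene end, double-bonded to N7. In `[CH2:4]=[C:2](N)O`, C2 carries an amino group and a hydroxy group. C4 is a methylene end, double-bonded to C2.

Now I pair the ends as the product has them. C5-C4 is a new bond. C2-C6 is a new bond. C2-C4 drops to a single bond, and so does C6-N7. In `C[CH:5]1[CH2:4][C:2](N)(O)[CH2:6][NH:7]1` the formal charges are gone, and C5, C4, C2, C6 and N7 make up a five-membered ring. The methyl group stays on C5, and the amino and hydroxy groups both stay on C2. That is the whole step: two bonds form, and the two molecules become one.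

Two questions remain. How high is the barrier of this step? How far does that number differ from level to level?

I fix the structures next. The saddle point and the minima on both sides were optimised at B3LYP-D3(BJ)/def2-SVP, and every other level is a single point on those structures. The level is B3LYP-D3(BJ)/def2-SVP in the gas phase and the energies are given in electronic energy, unless something else is named; a barrier is counted from the separated molecules.

I take the shifts before any barrier, ordering the levels by their names. I begin with the name that keeps the basis set of the optimisation. Going from B3LYP-D3(BJ)/def2-SVP to B3LYP/def2-SVP//B3LYP-D3(BJ)/def2-SVP, in electronic energy in the gas phase, raises the barrier, counted from the separated molecules, by 6.7 kcal/mol. Now I change the name and the basis set. Going from B3LYP-D3(BJ)/def2-SVP to M06-2X/def2-TZVP//B3LYP-D3(BJ)/def2-SVP, in electronic energy in the gas phase, raises the barrier, counted from the separated molecules, by 3.9 kcal/mol. One more name remains, on that same basis set. Going from B3LYP-D3(BJ)/def2-SVP to ωB97M-V/def2-TZVP//B3LYP-D3(BJ)/def2-SVP, in electronic energy in the gas phase, raises the barrier, counted from the separated molecules, by 3.6 kcal/mol.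

Now I write down the barriers themselves, in the same order. My starting number is a barrier in electronic energy above the separated molecules at B3LYP-D3(BJ)/def2-SVP in the gas phase that comes to 11.0 kcal/mol. The first single point delivers a barrier in electronic energy above the separated molecules at B3LYP/def2-SVP//B3LYP-D3(BJ)/def2-SVP in the gas phase that comes to 17.7 kcal/mol. The second brings a barrier in electronic energy above the separated molecules at M06-2X/def2-TZVP//B3LYP-D3(BJ)/def2-SVP in the gas phase that comes to 14.9 kcal/mol. The third leaves me with a barrier in electronic energy above the separated molecules at ωB97M-V/def2-TZVP//B3LYP-D3(BJ)/def2-SVP in the gas phase that comes to 14.6 kcal/mol.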